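How do these two molecules end up as one ring, and what does the path between them look like?

Let us start with the drawing. The step as drawn is `[CH:8]#[N+:6][CH2-:4].COC(=O)[C:5]#[C:3]C>>COC(=O)[C:5]1=[C:3](C)[CH:8]=[N:6][CH2:4]1`. In `[CH:8]#[N+:6][CH2-:4]` three heavy atoms stand in a row: C8 carries one hydrogen and is triple-bonded to N6, N6 carries the formal positive charge, and C4 is a methylene end with the formal negative charge. In `COC(=O)[C:5]#[C:3]C` the two alkyne carbons are C3 and C5: C3 carries a methyl group, and C5 carries the methyl ester group. The carbonyl carbon of the ester is attached directly to C5, and the methoxy group sits on that carbonyl carbon.

Now look at `COC(=O)[C:5]1=[C:3](C)[CH:8]=[N:6][CH2:4]1`. The product holds a ring of five atoms. The ring runs C3, C5, C4, N6, C8 and back to C3. C8 is now bonded to C3 and C4 is now bonded to C5, so two bonds form: C8-C3 and C4-C5. C3-C5 and N6-C8, both drawn triple on the left, are drawn double in the ring. N6 stays between C8 and C4 and carries no formal charge in the ring. The methyl group stays on C3 and the ester group stays on C5, so the hydrogen-bearing end of the one molecule meets the methyl-bearing carbon, and the methylene end meets the ester-bearing carbon.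

The step drawn here, read from left to right, is a 1,3-dipolar cycloaddition of a nitrile ylide to an alkyne.

The drawing leaves the energies and the distances open, and for those we turn to the calculation. For what comes next, unless the sentence names something else, read every energy as electronic energy at B3LYP-D3(BJ)/def2-SVP in the gas phase and every barrier as measured from the complex of the two partners. Also, by bond order is meant the Wiberg bond order in the IAO basis, by charge the IAO charge.

Take the two pairs of atoms that are to join, C8 with C3 and C4 with C5. 1% of the way along the stretch of the path in which the bonds change, the electronic energy at B3LYP-D3(BJ)/def2-SVP in the gas phase lies 7.2 kcal/mol above the complex of the two partners; C8-C3 measures 2.67 Å (bond order 0.08), C4-C5 measures 2.82 Å (0.04).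

Where does the transition state lie? 26% of the stretch of the path in which the bonds change lies before the transition state.

How far have the bond changes come there? Judged by how far the bond changes have come at the transition state, 19% on average (under 40% early, over 60% late), the transition state is early; the per cent of the stretch says where it lies on the way, which is another measure.

How high is the transition state? The calculation finds a 10.8 kcal/mol barrier at B3LYP-D3(BJ)/def2-SVP in the gas phase, in electronic energy, above the complex of the two partners. Next to it stands an 11.3 kcal/mol barrier at ωB97M-V/def2-TZVP//B3LYP-D3(BJ)/def2-SVP in the gas phase, in electronic energy, above the complex of the two partners.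

Along the path the bonds change in one stage.

Now return to the same two pairs, C8 with C3 and C4 with C5, on the product side of the transition state. 73% of the way along the stretch of the path in which the bonds change, the electronic energy at B3LYP-D3(BJ)/def2-SVP in the gas phase lies 32.5 kcal/mol below the complex of the two partners; C8-C3 measures 1.64 Å (bond order 0.94), C4-C5 measures 2.06 Å (0.70). From the point at 73% of that stretch the energy has 56.3 kcal/mol yet to fall to the minimum at the product end of the path. The whole step has a -88.8 kcal/mol reaction energy at B3LYP-D3(BJ)/def2-SVP in the gas phase, in electronic energy, between the minima at the two ends of the path.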